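`C=C/[CH:5]=[N+:9](\C)[CH2-:4].C1CC1[C:7]#[CH:6]>>C=C[C@@H:5]1[N:9](C)[CH2:4][C:7](C2CC2)=[CH:6]1`

`C[N+:9](=[CH2:5])[CH2-:4].C1CC1[C:7]#[CH:6]>>C[N:9]1[CH2:5][CH:6]=[C:7](C2CC2)[CH2:4]1`

One class holds both reactions shown: taken from left to right as drawn, either one is a 1,3-dipolar cycloaddition of an azomethine ylide to an alkyne.

One swap separates the two: the vinyl member has a vinyl group on C5 of the ylide, where the hydrogen member has a hydrogen. The rest of the drawing is shared. Left-hand side, both members: the azomethine ylide, with C5 double-bonded to N9, a formal plus on N9, a formal minus on C4 and a methyl group on N9, alongside the terminal alkyne, whose C6 carries hydrogen and whose C7 carries a cyclopropyl group. Right-hand side, both members: one molecule, a ring of five atoms running C5, N9, C4, C7, C6, with no formal charges. New on the right are C5-C6 and C4-C7, the two bonds that form. C5-N9 drops to a single bond. C6-C7, triple on the left, is the ring's double bond on the right. No bond is gone outright. Now the group's place: the vinyl group sits directly on C5, an atom whose bonds change, on both sides of its reaction. On the left C5 is the double-bonded carbon of the ylide; on the right it is a ring carbon between N9 and C6, and a stereocentre as drawn.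

The same structures, optimised at B3LYP-D3(BJ)/def2-SVP, are used for both kinds of energy, and the harmonic frequencies come from that level; the four reaction energies are computed at B3LYP-D3(BJ)/def2-SVP for the gas phase; reaction energies are ranked with their signs, the more negative being the lower, and not ranked at 1.0 kcal/mol or less apart; right-hand side less left-hand side, taken between the separate, relaxed molecules of the two sides: that is either member's reaction energy; the zero-point-corrected energy of a molecule is its electronic energy together with what its harmonic vibrations hold at absolute zero.

The vinyl member's reaction energy in electronic energy amounts to -76.8 kcal/mol, the hydrogen member's to -85.1 kcal/mol; the difference comes to 8.3 kcal/mol, and the lower value belongs to the hydrogen member.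

The reaction energies in the zero-point-corrected energy are -72.0 kcal/mol (the vinyl member) and -79.5 kcal/mol (the hydrogen member); the difference comes to 7.5 kcal/mol, and the lower value belongs to the hydrogen member.

Subtracting the vinyl member's reaction energy from the hydrogen member's gives the energy of a formal exchange: the hydrogen member's reaction forwards, the vinyl member's backwards.

From electronic energy to the zero-point-corrected energy, +4.8 kcal/mol is the shift of the vinyl member's reaction energy and +5.6 kcal/mol that of the hydrogen member's; with its sign, the difference is -8.3 kcal/mol before and -7.5 kcal/mol after the change, 0.8 kcal/mol apart.

From 374 reactions of this class 545 pairs were formed and counted: this change of the kind of energy shifts a reaction energy by 4.8 kcal/mol and the difference within a pair by 0.3 kcal/mol, median sizes; in eight pairs out of ten the difference changes by at most 0.7 kcal/mol; 468 pairs can be ranked in electronic energy, and in the zero-point-corrected energy the ranking is unchanged in 458, reversed in none and lost, as too close, in 10; this pair was itself counted.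

If the pair is a new one of this class, the difference in electronic energy is kept as the estimate in the zero-point-corrected energy, with 0.7 kcal/mol either way covering eight cases out of ten; the ranking is kept in 458 of 468 ranked pairs; for a single reaction energy the median shift is 4.8 kcal/mol, two times the difference's 0.3 kcal/mol or more; the 0.7 kcal/mol reflects how the differences scatter, not how accurate the harmonic treatment is.

For this pair the rule is off by 0.8 kcal/mol, a miss outside the 0.7 kcal/mol that covers eight pairs in ten; and the hydrogen member keeps the lower reaction energy from electronic energy to the zero-point-corrected energy.

How often such an estimate holds was counted on some computed cases of the class; for further cases it may hold less often.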